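Start at the methoxy group of `COc1cc[c:1](-[c:8]2nc3nncc[n:3]3[c:4]2-[c:5]2[cH:2]ccc[c:7]2C)cc1`, case A, and walk inward with me. The oxygen sits on a benzene ring, and at the far side of that ring you reach C1, which is bonded to C8 of a five-membered ring. That five-membered ring is fused to a six-membered ring holding three nitrogen atoms, one of them N3, and from its carbon C4 the bond C4-C5 leads out to a second benzene ring. Where do the figures in this lecture come from? A neural network potential named OrbMol v2 supplied both energies and geometries. That bond C4-C5 is the axis you will follow. Of the four atoms beside the axis of case A, C8 bears an aryl ring, N3 belongs to a fused ring, C7 bears a methyl group and C2 bears a hydrogen.

Now take `COc1cc2n[c:15](-[c:12]3nccs3)[n:11](-[c:16]3[c:9](C)cc4c(N)nc(N)nc4[cH:13]3)[c:14]2cc1OC`, case B, from its two methoxy groups. They sit on a benzene ring fused to a five-membered ring whose atoms include C14, N11 and C15. Stay on that ring and you find a second five-membered ring, with sulfur in it, attached through C15-C12. From N11 the bond N11-C16 reaches a benzene ring fused to a six-membered ring that carries two amino groups. Of the four atoms beside the axis of case B, C14 belongs to a fused ring, C15 bears an aryl ring, C13 bears a hydrogen and C9 bears a methyl group.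

Last comes `S=c1[nH]c(=S)[c:24](C#[N:19])[c:21](-[c:22]2[c:23](-[c:17]3ccccc3)[nH]c3ccc[cH:20][c:25]32)[nH:18]1`, case C, and you begin at its sulfur atoms. Both are doubly bonded to carbons of a six-membered ring that also holds N18, C24 and C21. From C21 the bond C21-C22 crosses to a five-membered ring with a hydrogen on its nitrogen, fused to a benzene ring. Next to the axis of case C, C24 bears a cyano group, N18 bears a hydrogen, C23 bears an aryl ring and C25 belongs to a fused ring.

What do the three have in common? In each the step is the passage of two joined aromatic rings through one plane. How do the barriers rank? Hold that question while you watch each passage.

Take case A first: what meets what on the way through? At the transition state C8 of case A faces C2 and N3 faces C7. At the start the angle between the two ring planes of case A is about 70°, at the transition state 6°, at the end about 70°. A turn about C1-C8 of case A comes with the motion. On the edge where C8 of case A faces C2, the closest contact at the transition state is C1···H2 at 2.17 Å.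

Which edges pass each other in case B? Going through the plane brings C15 of case B past C13 and C14 past C9. The angle between the two ring planes of case B reads 11° at the transition state, against about 80° at the start and about 75° at the end. The group joined through C15-C12 of case B turns as well. On the edge where C15 of case B faces C13, the closest contact at the saddle point is C12···H13 at 2.12 Å.

And in case C, what slides past what? Going through the plane brings C24 of case C past C25 and N18 past C23. The twist about C21-C22 of case C reads 0° at the saddle, against about 50° at the start and about 50° at the end. C23-C17 of case C turns as well on the way. On the edge where C24 of case C faces C25, the closest contact at the saddle point is N19···H20 at 2.12 Å.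

What stands behind these geometries? The potential mimics ωB97M-V/def2-TZVPD. Now come the energies, and the ranking you have been holding in mind. Numbers mean gas-phase electronic energy, measured from the starting minimum. The computation yields a saddle point 24.2 kcal/mol above the start for case A and a barrier of 32.7 kcal/mol for case B. Its last profile holds a climb of 11.8 kcal/mol to the saddle point for case C. Each barrier comes from one starting conformer only. Put the three figures side by side, and the question from earlier has its answer. The barriers rise in the order case C, case A, case B. Turn now to the far ends of the paths. The end minus the start of case A is 0.1 kcal/mol, too little to call one the lower. The end of case B lies 5.0 kcal/mol above the start. The end minus the start of case C is 0.0 kcal/mol, too little to call one the lower. These are different molecules, so a gap in barrier need not come from the axis alone. Keep in mind, too, the edge pairings you followed above. One transition state was found for each molecule, and others may exist.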